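`N/N=[C:6](\N)[C:7](N)(O)[C-:5]=[NH2+:9]`

Question: making C6-C5 and breaking C7-C6 in `N/N=[C:6](\N)[C:7](N)(O)[C-:5]=[NH2+:9]>>N/N=[C:6](N)/[C:5]([NH2:9])=[C:7](/N)O`, how high is the barrier of this step, and what margin belongs to a further step of the same class? In this step, as in every member of its class, a carbon-carbon bond forms, a carbon-carbon bond breaks, a carbon-carbon single bond becomes a double bond and a carbon-nitrogen double bond becomes a single bond; the members are steps that start from one molecule, all from a public data set and recomputed here. Membership goes by the changing bonds and by which of them share an atom, not by what else the molecule bears; the largest member has 9 non-hydrogen atoms.

The reactant is an open chain of three carbons in the sequence C6, C7, C5. C6 carries an amino group and a double bond to a nitrogen, and that nitrogen bears a second amino group. C7 has four single bonds: to C6, to C5, to an amino group and to a hydroxyl group. C5 has two neighbours, C7 and N9, carries no hydrogen and bears the formal negative charge. N9, double-bonded to C5, bears two hydrogens and the formal positive charge, and the molecule as a whole is neutral. C7-C6 breaks and C6-C5 forms, so the sequence of the chain becomes C6, C5, C7. C5-N9 drops to a single bond and C7-C5 rises to a double bond. The product has lost both formal charges: C5 is now the middle carbon, bearing C6, the amino group of N9 and a double bond to C7, and C6 is bound to C5 in place of C7. At the saddle point C5, C6 and C7 form a ring of three atoms, with N9 outside it.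

The two barriers are taken from the minimum at the reactant end of the path; one level serves throughout, B3LYP-D3(BJ)/def2-SVP, for geometries and harmonic frequencies too; free energies are for an ideal gas at 1 atm, 298.15 K; in this class one molecule passes through the saddle point. A free energy of activation holds more than the electronic barrier: the changes in zero-point energy and thermal enthalpy, and the entropy change times minus the temperature. A correction of -2.2 kcal/mol leads from this step's barrier of 29.3 kcal/mol in electronic energy to 27.1 kcal/mol in free energy. Taken alone the entropy term amounts to -0.4 kcal/mol; with one molecule, translation is kept and rotation nearly so, and what changes is vibration. -1.3 kcal/mol is the median correction over 114 of the class's steps, and -2.2 kcal/mol to -0.5 kcal/mol holds four in five of them; the step told here lies at the lower end of that range. With 1.3 kcal/mol taken off, the electronic barrier met the barrier in free energy within 0.9 kcal/mol in at least four of five counted steps; the same serves for a further step of the class. Here: 29.3 kcal/mol less 1.3 kcal/mol leaves 28.0 kcal/mol, against 27.1 kcal/mol computed: 0.9 kcal/mol apart, inside the margin.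

How often such an estimate holds was counted on some computed cases of the class; for further cases it may hold less often.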